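Which bonds change in the step `O=[c:4]1[o:6][n:1][c:2](-[c:7]2ccc(-c3cccc(F)c3)nc2)[o:9]1>>O=[C:4]=[O:6].Fc1cccc(-c2cc[c:7]([N:1]=[C:2]=[O:9])cn2)c1`, and where does this step stand in its class?

The bonds to be made and broken are these: C7-N1 forms, while C7-C2, N1-O6 and C4-O9 break. As drawn, from left to right, this step is a loss of carbon dioxide from a dioxazolone to an isocyanate (the Lossen type).

The reactant `O=[c:4]1[o:6][n:1][c:2](-[c:7]2ccc(-c3cccc(F)c3)nc2)[o:9]1` has three rings: a five-membered ring of two oxygen atoms, one nitrogen atom and two carbon atoms, a six-membered pyridine ring, and a benzene ring that bears one fluorine atom. In the five-membered ring, C4 is bonded to O6 and O9 and carries a carbonyl oxygen outside the ring; O6 is bonded to N1, N1 to C2, and C2 to O9. C2 carries the pyridine ring through C7, and neither C2 nor N1 bears a hydrogen. C7 is a pyridine carbon with no hydrogen, separated from the ring nitrogen by one carbon. The ring carbon para to C7 carries the fluorophenyl group, whose fluorine stands meta to that link.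

The product side holds two molecules. One is carbon dioxide, `O=[C:4]=[O:6]`, built from C4, O6 and the carbonyl oxygen of the reactant. O6-C4 rises to a double bond. The other is the isocyanate `[O:9]=[C:2]=[N:1][c:7]1ccc(-c2cccc(F)c2)nc1`. In it the pyridine ring is attached through C7 to N1, and N1 is double-bonded to C2. C2-O9 rises to a double bond, and O9 is a terminal oxygen.

Reaction energies are differences between the separate, relaxed molecules of the two sides; the comparison is of electronic energies in the gas phase; both levels are run on one set of geometries, from B3LYP-D3(BJ)/def2-SVP. At B3LYP/def2-SVP this step's reaction energy is -45.1 kcal/mol; at B3LYP-D3(BJ)/def2-SVP it is -41.6 kcal/mol; the shift is +3.5 kcal/mol. In this class, with 256 steps counted, the shift has a median of +3.5 kcal/mol, eight of ten from +3.2 kcal/mol to +4.2 kcal/mol; this step, one of those counted, lies inside that span. Given a further step of the class, its reaction energy at B3LYP/def2-SVP plus 3.5 kcal/mol stands for the one at B3LYP-D3(BJ)/def2-SVP; 0.7 kcal/mol is the margin (how far that span reaches from its median); that margin is on the change of level alone. Worked on this step, -45.1 kcal/mol plus 3.5 kcal/mol makes -41.6 kcal/mol: the value at B3LYP-D3(BJ)/def2-SVP, to the tenth.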